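In `[H]/N=[CH:1]\C` the carbon C1 carries a methyl group and the hydrogen H1, and it is double-bonded to a nitrogen with a hydrogen of its own. In `C[C:5](O)=[O:9]` the carbon C5 carries a methyl group and a hydroxyl group, and it is double-bonded to O9. Two things are common to the channels told here: C1-H1 breaks, and C5-O9 drops to a single bond. They part over where H1 and the new heavy-atom bond go.

Channel 1 is drawn as `C[C:5](O)=[O:9].[H]/N=[CH:1]\C>>[H]/N=[C:1](\C)[O:9][CH:5](C)O`. In it C5-H1 forms and O9-C1 forms. In the product, `[H]/N=[C:1](\C)[O:9][CH:5](C)O`, O9 bridges C1 and C5, while C1 keeps its methyl group and its double bond to nitrogen. Channel 2 is drawn as `C[C:5](O)=[O:9].[H]/N=[CH:1]\C>>[H]/N=[C:1](\C)[C:5](C)(O)[OH:9]`. In it C5-C1 forms and O9-H1 forms. In the product, `[H]/N=[C:1](\C)[C:5](C)(O)[OH:9]`, C1 and C5 are bonded directly, and C5 bears two hydroxyl groups beside its methyl group. At each transition state the reacting atoms form a ring of four atoms.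

From the structures one would expect the channels to differ in how their polarities line up. The forecaster reasoned that C1 would be the electron-poor end of its double bond. It reasoned that O9 would be the electron-rich end of its own. The forecaster thought that O9 meeting C1 in channel 1 would be a natural donor-acceptor match. The forecaster pictured H1 reaching the electron-poor C5 as a hydride-like fragment. It expected that the nitrogen lone pair would feed density into C1 as H1 departed. For channel 2 the forecaster argued that two electron-poor carbons would be pushed together. It argued too that H1 would have to reach O9 as a proton-like fragment from a bond that was not acidic in that sense. The forecaster reasoned that the nitrogen could not support a carbanion-like C1. Hydrogen transfer to oxygen should soften that penalty, but the forecaster judged that it would leave the mismatch in place. The forecaster expected that channel 1 would have the lower barrier, and it judged that a clear gap would separate the two.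

The energies are the RGD1 data set's own, at B3LYP-D3/TZVP; the set assigned each saddle point to its reaction with a trained classifier and reports no path followed from any of them at a DFT level; bond orders and charges are ours, at B3LYP-D3(BJ)/def2-SVP on the data set's geometries. Throughout, energies are given in electronic energy at B3LYP-D3/TZVP in the gas phase, unless something else is named, and a barrier is counted from the separate reactants, each as the data set optimised it on its own. The blind forecast that channel 1 would have the lower barrier holds: the barrier in electronic energy at B3LYP-D3/TZVP in the gas phase (above the separate reactants, each as the data set optimised it on its own) on channel 2, 71.9 kcal/mol, is higher than that on channel 1, 63.6 kcal/mol. Then the size of the gap: the blind forecast of 10.0 kcal/mol for the gap by which channel 1 would lie below the other, both barriers taken in electronic energy at B3LYP-D3/TZVP in the gas phase (above the separate reactants, each as the data set optimised it on its own), came out 1.7 kcal/mol too large, which counts as a hit.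

The geometry of the saddle points comes next. The computed saddle point of channel 1 has lengths of 1.34 Å for C5-H1 and 1.92 Å for O9-C1 and 1.43 Å for C1-H1 at the transition state of channel 1. That of channel 2 has lengths of 2.21 Å for C5-C1 and 1.20 Å for O9-H1 and 1.51 Å for C1-H1 at the transition state of channel 2. For what comes on bonds and charges, bond orders are Wiberg bond orders in the IAO basis and charges are IAO charges, at B3LYP-D3(BJ)/def2-SVP on the data set's geometries. The transition state is central in both channels. Within the first channel, at the transition state of channel 1, C5-H1 is further along than O9-C1, and at the transition state of channel 1, C1-H1 is further along than O9-C1. Within the second, at the transition state of channel 2, C1-H1 is further along than C5-C1, and C1-H1 is further along than O9-H1 at the transition state of channel 2.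

What can be said of the outcome is limited. In the calculation, the barrier in electronic energy at B3LYP-D3/TZVP in the gas phase (above the separate reactants, each as the data set optimised it on its own) of channel 2 lies 8.3 kcal/mol above that of channel 1. No winner is named among these channels: the data set holds further channels from this reactant that are not told here. Turning to the two sides of each reaction, the reaction energy in electronic energy at B3LYP-D3/TZVP in the gas phase (between the molecules of the two sides, each as the data set optimised it on its own) on channel 2, -5.4 kcal/mol, is higher than that on channel 1, -10.5 kcal/mol.

Now the charges on the atoms of the bond that breaks. The computed saddle point of channel 1 shows a charge of 0.03 e on H1 at the transition state of channel 1 and a charge of 0.30 e on C1. That of channel 2 shows a charge of 0.33 e on H1 at the transition state of channel 2 and a charge of -0.07 e on C1. On the carbonyl atoms of the acid, the charge on C5 at the transition state of channel 2, 0.55 e, is more positive than that at the transition state of channel 1, 0.45 e, and the charge on O9 at the transition state of channel 1, -0.59 e, and that at the transition state of channel 2, -0.60 e, are about the same. One distance can also be set across the pair: C1-H1 at the transition state of channel 1, 1.43 Å, is shorter than that bond at the transition state of channel 2, 1.51 Å. How does this distance at the transition state go with the barrier in this pair?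

In this pair the lower barrier in electronic energy at B3LYP-D3/TZVP in the gas phase goes with the shorter C1-H1 distance at the transition state.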